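`CC[C:1](C)=[C:3]=O.[CH2:7]=[O:4]`

Two new bonds form in this step, C1-C7 and C3-O4. C1-C3 drops to a single bond, and C7-O4 drops to a single bond. The two reactants are `CC[C:1](C)=[C:3]=O`, in which C3 stands between C1 and a terminal oxygen with a double bond to each, and `[CH2:7]=[O:4]`, which brings the methylene carbon C7 and the oxygen O4. C1 carries an ethyl and a methyl group and keeps both. The terminal oxygen stays on C3 as a carbonyl oxygen. In the product, C7 is bound to C1 and O4, and O4 is bound to C3 and C7. The product `CC[C@@]1(C)COC1=O` is a four-membered ring of three carbons and one oxygen, with the ethyl and methyl groups on one ring carbon and the carbonyl group on the next.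

The saddle point and the minima on both sides were optimised at B3LYP-D3(BJ)/def2-SVP in the gas phase. Every other level in this text is a single point on those structures. Three questions are open. How high is the barrier at each level? What does each level give for the energy of the whole step? How far does each barrier stand from the value at the level of the optimisation?

The level is B3LYP-D3(BJ)/def2-SVP in the gas phase and the energies are given in electronic energy, unless something else is named; a barrier is counted from the separated molecules. The step has a barrier in electronic energy above the separated molecules at B3LYP-D3(BJ)/def2-SVP in the gas phase that comes to 21.0 kcal/mol. A further single point yields a barrier in electronic energy above the separated molecules at B3LYP-D3(BJ)/def2-TZVP//B3LYP-D3(BJ)/def2-SVP in the gas phase that comes to 23.4 kcal/mol. The calculation also provides a barrier in electronic energy above the separated molecules at M06-2X/6-31G(d)//B3LYP-D3(BJ)/def2-SVP in the gas phase that comes to 22.3 kcal/mol. Next comes a barrier in electronic energy above the separated molecules at M06-2X/def2-TZVP//B3LYP-D3(BJ)/def2-SVP in the gas phase that comes to 24.9 kcal/mol. The remaining level yields a barrier in electronic energy above the separated molecules at ωB97X-D/6-311+G(d,p)//B3LYP-D3(BJ)/def2-SVP in the gas phase that comes to 25.9 kcal/mol.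

Now the whole step, from the two reactants to the ring. The optimisation level gives a reaction energy in electronic energy between the separate, relaxed molecules of the two sides at B3LYP-D3(BJ)/def2-SVP in the gas phase that comes to -39.3 kcal/mol. A single point yields a reaction energy in electronic energy between the separate, relaxed molecules of the two sides at B3LYP-D3(BJ)/def2-TZVP//B3LYP-D3(BJ)/def2-SVP in the gas phase that comes to -33.3 kcal/mol. Next comes a reaction energy in electronic energy between the separate, relaxed molecules of the two sides at M06-2X/6-31G(d)//B3LYP-D3(BJ)/def2-SVP in the gas phase that comes to -44.2 kcal/mol. The step then shows a reaction energy in electronic energy between the separate, relaxed molecules of the two sides at M06-2X/def2-TZVP//B3LYP-D3(BJ)/def2-SVP in the gas phase that comes to -38.8 kcal/mol. The remaining level yields a reaction energy in electronic energy between the separate, relaxed molecules of the two sides at ωB97X-D/6-311+G(d,p)//B3LYP-D3(BJ)/def2-SVP in the gas phase that comes to -40.1 kcal/mol.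

That leaves the distance of each barrier from the value at the optimisation level, taken in the same order of levels. For the step at hand, set against B3LYP-D3(BJ)/def2-SVP, B3LYP-D3(BJ)/def2-TZVP//B3LYP-D3(BJ)/def2-SVP raises the barrier, counted from the separated molecules, by 2.4 kcal/mol, both in electronic energy in the gas phase. For the next level, set against B3LYP-D3(BJ)/def2-SVP, M06-2X/6-31G(d)//B3LYP-D3(BJ)/def2-SVP raises the barrier, counted from the separated molecules, by 1.3 kcal/mol, both in electronic energy in the gas phase. In the same way, set against B3LYP-D3(BJ)/def2-SVP, M06-2X/def2-TZVP//B3LYP-D3(BJ)/def2-SVP raises the barrier, counted from the separated molecules, by 3.9 kcal/mol, both in electronic energy in the gas phase. For the remaining level, set against B3LYP-D3(BJ)/def2-SVP, ωB97X-D/6-311+G(d,p)//B3LYP-D3(BJ)/def2-SVP raises the barrier, counted from the separated molecules, by 4.8 kcal/mol, both in electronic energy in the gas phase.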